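`O=[C:9]1[CH2:2]/[C:7](=C/Cc2ccccc2)[O:4]1`

What becomes of the bonds C2-C9, O4-C7, C2-C7 and C9-O4 in `O=[C:9]1[CH2:2]/[C:7](=C/Cc2ccccc2)[O:4]1>>O=[C:9]=[O:4].C(Cc1ccccc1)=[C:7]=[CH2:2]`? The step drawn here, read from left to right, is a loss of carbon dioxide from a 4-alkylidene beta-lactone to an allene. The left side is one molecule, `O=[C:9]1[CH2:2]/[C:7](=C/Cc2ccccc2)[O:4]1`, built on a four-membered ring of three carbons and one oxygen. The right side holds two molecules: carbon dioxide, `O=[C:9]=[O:4]`, and the allene `C(Cc1ccccc1)=[C:7]=[CH2:2]`. C2-C9 breaks and O4-C7 breaks, so two bonds are gone and the ring is open. No bond forms between atoms that stand apart on the left side: both new double bonds lie between atoms already joined there. C2-C7 rises to a double bond, and C9-O4 rises to a double bond. On the left side C9 carries a carbonyl oxygen; this oxygen and O4 are the two oxygens of carbon dioxide, with C9 as its central carbon. C2 is a methylene carbon and becomes the methylene end of the allene. At C7 stands the alkylidene group, a double bond to a carbon that bears a benzyl group. In the allene C7 is the central carbon. A single level serves throughout, B3LYP-D3(BJ)/def2-SVP in the gas phase, for geometries and harmonic frequencies too; each reaction energy is the difference between the separate, relaxed molecules of the two sides: what the product side has, less what the reactant side has; in this class one molecule becomes two; free energies are for ideal gases at 298.15 K, each species at 1 atm. This step has an electronic reaction energy of 1.6 kcal/mol; in free energy it stands at -12.3 kcal/mol: a correction of -13.9 kcal/mol. By itself the entropy term is -11.7 kcal/mol: each of the two products has translation and rotation of its own, where the one reactant had a single share; zero-point energy and thermal enthalpy make up the other -2.2 kcal/mol of the correction. For the 8,144 computed steps of whatever class in which one molecule becomes two, the largest with 24 non-hydrogen atoms, the corrections have their median at -15.1 kcal/mol; -17.1 kcal/mol to -13.3 kcal/mol holds four in five; so a step of no known class is estimated by its electronic reaction energy less 15.1 kcal/mol, with 2.0 kcal/mol as the margin. That margin comes from the steps counted, most of which lose a small molecule, and does not hold for every class: many steps that split a molecule take off about 18 kcal/mol. In this class by itself 60 steps are counted: a median correction of -14.1 kcal/mol, with four in five from -14.3 kcal/mol to -13.6 kcal/mol; this step's own correction lies inside that range. The class's rule gives a further step's reaction energy in free energy as its electronic reaction energy less 14.1 kcal/mol, give or take 0.5 kcal/mol, as far as that range reaches from the median; the margins told here describe the correction's spread, not the reaction energy's accuracy. For this step the count of molecules alone leads to -13.5 kcal/mol, the calculation to -12.3 kcal/mol: a gap of 1.2 kcal/mol, inside the count's margin of 2.0 kcal/mol. The class's rule, worked likewise: 1.6 kcal/mol less 14.1 kcal/mol gives -12.5 kcal/mol, 0.2 kcal/mol from the computed -12.3 kcal/mol, inside the class's margin of 0.5 kcal/mol; the nearer estimate is the class's.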